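`COC(=O)[N-:8][N+:6](C)=[CH2:7].FC(F)(F)[C:9]#[CH:3]>>COC(=O)[N:8]1[N:6](C)[CH2:7][CH:3]=[C:9]1C(F)(F)F`

`COC(=O)[N-:8][N+:6](C)=[CH2:7].C[C:9]#[CH:3]>>COC(=O)[N:8]1[N:6](C)[CH2:7][CH:3]=[C:9]1C`

Taken from left to right as drawn, each of the two reactions is a 1,3-dipolar cycloaddition of an azomethine imine to an alkyne.

Same in both: the left-hand side holds the azomethine imine `COC(=O)[N-:8][N+:6](C)=[CH2:7]`, with the methylene carbon C7 double-bonded to N6, a formal plus charge on N6 and a formal minus charge on N8, which carries the ester group. Its partner on that side is a terminal alkyne, with C3 triple-bonded to C9: `FC(F)(F)[C:9]#[CH:3]` in the trifluoromethyl member, `C[C:9]#[CH:3]` in the methyl member. The right-hand side of each is one molecule, a five-membered ring of N8, N6, C7, C3 and C9: `COC(=O)[N:8]1[N:6](C)[CH2:7][CH:3]=[C:9]1C(F)(F)F` for the trifluoromethyl member, `COC(=O)[N:8]1[N:6](C)[CH2:7][CH:3]=[C:9]1C` for the methyl member. Two bonds are new there, C7-C3 and N8-C9. C7-N6 drops to a single bond. C3-C9, triple on the left, is a double bond on the right. Both formal charges are gone. The one group changed between the members is the substituent on C9: trifluoromethyl in one, methyl in the other. On both sides it sits directly on C9, an atom whose bonds change: the alkyne carbon on the left, and on the right the ring carbon bonded to N8 and C3.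

The four numbers rest on the structures optimised in the gas phase; either member's reaction energy is a difference between the separate, relaxed molecules of the two sides: right-hand side less left-hand side; the four reaction energies are electronic energies, computed at B3LYP-D3(BJ)/def2-SVP; reaction energies are ranked with their signs, the more negative being the lower, and not ranked at 1.0 kcal/mol or less apart. In the gas phase, -70.4 kcal/mol is computed as the reaction energy of the trifluoromethyl member, -67.7 kcal/mol as that of the methyl member; the difference comes to 2.7 kcal/mol, and the lower value belongs to the trifluoromethyl member. Taken in a conductor-like polarizable continuum model of toluene, the reaction energy is -67.8 kcal/mol in the trifluoromethyl member's case and -63.9 kcal/mol in the methyl member's: a difference of 3.9 kcal/mol, and the trifluoromethyl member lies lower. The methyl member's reaction energy less the trifluoromethyl member's equals the energy of an exchange on paper, in which the methyl member's reaction runs forwards and the trifluoromethyl member's backwards. As the medium changes, the trifluoromethyl member's reaction energy shifts by +2.6 kcal/mol, the methyl member's by +3.8 kcal/mol; with its sign, the difference is +2.7 kcal/mol before and +3.9 kcal/mol after the change, 1.2 kcal/mol apart. From 257 reactions of this class 263 pairs were formed and counted: one reaction energy shifts by 3.1 kcal/mol and a pair's difference by 0.3 kcal/mol (median sizes); in eight pairs out of ten the difference changes by 0.7 kcal/mol at most; of 197 pairs with a lower member in the gas phase, that member is still the lower in the conductor-like model of toluene in 191, the other one in none, and the call is too close in 6; this pair was itself counted for the class. If a pair is a new one of this class, carry the difference in the gas phase over unchanged; eight times out of ten the difference in the conductor-like model of toluene lies within 0.7 kcal/mol of that; in 191 of the 197 ranked pairs the lower member stays the same; a difference changes by 0.3 kcal/mol in the median, a reaction energy on its own shifts by 3.1 kcal/mol: at least twice as much; the accuracy of the continuum model is not what these counts test. This pair's own difference changes by 1.2 kcal/mol between the two settings, outside the rule's 0.7 kcal/mol; the ranking is the same both times: the trifluoromethyl member lies lower in the gas phase and in the conductor-like model of toluene.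

How often such an estimate holds was counted on some computed cases of the class; for further cases it may hold less often.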